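A: The forecaster thought at once of an acyl shift tied to a ring opening. The starting structure is `O=[CH:5][O:9][CH:7]1C[NH:6]1`, a three-membered ring of nitrogen and two carbons whose carbon C7 carries a formyloxy group through O9.

B: And the product is `O=CCNC=O`. What has to change as drawn?

A: N6-C5 forms, C5-O9 breaks and C7-N6 breaks. C7-O9 rises to a double bond. The four atoms N6, C7, O9 and C5 make up the ring of reacting atoms.

B: How did the forecaster reason from there to a barrier?

A: The forecaster reasoned that three bonds changing at once through a four-membered arrangement should cost a lot. It thought that the opening of the small ring would pay part of that cost back. It reasoned that the formyl carbon should be easy for N6 to reach. The forecaster concluded that the barrier would lie below that of a plain four-centre acyl shift.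

B: And the geometry of the saddle point?

A: The forecaster expected a large release of energy, so it reasoned that the transition state should not be late. It also held that the breaking bonds would have to be stretched appreciably before the new amide bond could give anything back. Its guess for the position was central. For the lengths, the forecaster pictured C5-O9 as moderately elongated. It expected C7-N6 to be stretched further still, since it thought that the ring bond would break more readily.

B: Then the geometry comes next. What does the saddle point look like?

A: The calculation gives lengths of 1.67 Å for N6-C5 and 1.83 Å for C5-O9 and 1.54 Å for C7-N6 at the transition state. For reference, the starting minimum has a C5-O9 distance of 1.34 Å at the reactant end of the path and a C7-N6 distance of 1.43 Å.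

B: Lengths are one gauge. What do the bond orders say?

A: A word on definitions: the charges are IAO charges and the bond orders are of Wiberg's kind, in the IAO basis. In those terms the calculation finds that the bond order of C5-O9 at the transition state, 0.43, is smaller than that of C7-N6, 0.78. It also finds that C5-O9 has covered 60% of the way to its product bond order at the transition state, and that C7-N6 has covered 23% of the way to its product bond order.

B: And the new bond to nitrogen?

A: By the same count, N6-C5 has covered 52% of the way to its product bond order. As to the two breaking and forming bonds at C5, along the path C5-O9 and N6-C5 change together.

B: Is there an intermediate anywhere on the way?

A: According to the calculation, the path runs in one stage. The saddle point has a single imaginary frequency of 429i cm-1, and C5-O9 makes up 57% of the stretching of the three forming and breaking bonds in the imaginary mode.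

B: Where does the charge go while the formyl group moves across?

A: The calculation gives O9 with a charge of -0.33 e at the reactant end of the path and O9 with a charge of -0.54 e at the transition state. At nitrogen it gives N6 with a charge of -0.41 e at the reactant end of the path and N6 with a charge of -0.26 e at the transition state.

B: Now the energies. What is the convention?

A: Throughout, the level is B3LYP-D3(BJ)/def2-SVP in the gas phase and the energies are given in electronic energy, unless something else is named; a barrier is counted from the minimum at the reactant end of the path. The calculation gives a barrier of 37.7 kcal/mol in electronic energy above the minimum at the reactant end of the path at B3LYP-D3(BJ)/def2-SVP in the gas phase.

B: Does that number depend on the functional?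

A: With the geometry kept, the same saddle point gives a barrier in electronic energy above the minimum at the reactant end of the path in the gas phase of 39.5 kcal/mol at M06-2X/def2-TZVP, 37.5 kcal/mol at ωB97M-V/def2-TZVP and 37.7 kcal/mol at B3LYP-D3(BJ)/def2-SVP. Across the whole step the calculation gives a reaction energy of -31.1 kcal/mol in electronic energy between the minima at the two ends of the path at B3LYP-D3(BJ)/def2-SVP in the gas phase.

B: Then take the guesses one at a time. The height?

A: On the height, the blind forecast of 32.0 kcal/mol for the barrier in electronic energy above the minimum at the reactant end of the path at B3LYP-D3(BJ)/def2-SVP in the gas phase came out 5.7 kcal/mol too low.

B: The place of the saddle point along the way?

A: The calculation finds that on average the three forming and breaking bonds stand at 45% of their change in bond order at the transition state, and the blind forecast that the transition state would be central holds: the saddle point is central.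

B: The bond from the formyl carbon to oxygen?

A: For that length, the blind forecast of 1.85 Å for C5-O9 at the transition state came out 0.02 Å too long, which counts as a hit.

B: And the ring bond?

A: For that one, the forecast of 1.95 Å for C7-N6 came out 0.41 Å too long.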